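`O=c1o[cH:8][cH:2][cH:3][cH:6]1.C/[CH:9]=[CH:4]\CO>>C[C@H:9]1[C@@H:6]2C(=O)O[C@@H:8]([CH:2]=[CH:3]2)[C@H:4]1CO`

`O=c1o[cH:8][cH:2][cH:3][cH:6]1.CC/[CH:4]=[CH:9]\C>>CC[C@@H:4]1[C@H:8]2OC(=O)[C@H:6]([CH:3]=[CH:2]2)[C@@H:9]1C`

Read from left to right, both reactions drawn here are of one class: each is a Diels-Alder reaction of a 2-pyrone with an alkene.

The single change between the two structures lies in the group on C4 of the alkene: hydroxymethyl in the hydroxymethyl member, ethyl in the ethyl member. C4 is a reacting atom, so the group stands directly on an atom that gains a bond. Everything else is common to both members. The pyrone is an unsaturated cyclic lactone whose ring holds an oxygen atom and a carbonyl carbon. Its four remaining ring carbons, C8, C2, C3 and C6, form the diene, with C8 bonded to the ring oxygen and C6 bonded to the carbonyl carbon. The alkene partner is an allylic alcohol in the hydroxymethyl member and a pentene in the ethyl member; in both, C9 carries a methyl group and is double-bonded to C4. Two bonds form, C6-C9 and C8-C4, and no bond breaks. In the same step C9-C4, C2-C8 and C6-C3 each drop to a single bond, and C3-C2 rises to a double bond. Each product is a bridged bicyclic lactone: C6 and C8 are the bridgeheads, linked by the lactone unit, by C2 and C3, and by C9 and C4. In each product C9 bears the methyl group and C4 the group named for the member.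

The energies in both media rest on the geometries optimised in the gas phase; the barriers are told in electronic energy, all of them at B3LYP-D3(BJ)/def2-SVP; no lower barrier is named where the two lie within 1.0 kcal/mol; the zero of both barriers is the separated molecules. In the gas phase the barrier is 14.5 kcal/mol for the hydroxymethyl member and 16.3 kcal/mol for the ethyl member; the gap is 1.8 kcal/mol, and the lower barrier is the hydroxymethyl member's. The barriers in a conductor-like polarizable continuum model of toluene are 14.4 kcal/mol for the hydroxymethyl member and 16.2 kcal/mol for the ethyl member; between the two lies a gap of 1.8 kcal/mol, the hydroxymethyl member being the lower. With the change of medium the hydroxymethyl member's barrier moves by -0.1 kcal/mol and the ethyl member's by -0.1 kcal/mol; the gap, the ethyl member's barrier less the hydroxymethyl member's, stays at +1.8 kcal/mol: no move, to the tenth. Across 178 counted pairs of 125 reactions in this class, a barrier's move has a median size of 0.3 kcal/mol, a gap's move one of 0.3 kcal/mol, and eight of ten gaps move by no more than 0.6 kcal/mol; of the 128 pairs whose gap is called in the gas phase, the order is kept in the conductor-like model of toluene by 120, turned round by none and too close to call for 8; this pair is among those counted. When a further pair of the class is taken up, the gap in the conductor-like model of toluene is estimated as the gap in the gas phase, plus or minus 0.6 kcal/mol in eight cases of ten; a barrier by itself moves by 0.3 kcal/mol in the median, no further than a gap (0.3 kcal/mol); none of these numbers says how accurate the continuum model is. For this pair the gap's move is 0.0 kcal/mol: within the 0.6 kcal/mol of eight in ten; the order of the two holds, with the hydroxymethyl member the lower in the gas phase as in the conductor-like model of toluene.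

How often such an estimate holds was counted on some computed cases of the class; for further cases it may hold less often.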